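In `C[C:9](=O)[C@@H:1](O)N/[N:7]=[CH:5]\C>>C[C:9](=O)[C@@H:5](C)[N:7]1N[C@@H:1]1O` an acetyl group and a hydroxyl group share C1, and a methyl group sits on C5, the carbon end of the carbon-nitrogen double bond. The steps classed with this one are steps that start from one molecule, taken from a public data set and computed anew; they share one pattern of bonds with it: a carbon-carbon bond forms, a carbon-nitrogen bond forms, a carbon-carbon bond breaks and a carbon-nitrogen double bond becomes a single bond. Membership goes by the changing bonds and by which of them share an atom, not by what else the molecule bears; the largest member has 10 non-hydrogen atoms.

How are these atoms linked in the reactant? From C1 a nitrogen with one hydrogen leads to N7, and N7 is doubly bonded to C5. C9 is the carbonyl carbon of the acetyl group and carries its oxygen and a methyl group. C1 and C5 each carry one hydrogen as well.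

Which bonds change? C1-C9 breaks and C9-C5 forms. C1-N7 forms, and C5-N7 drops to a single bond. At the saddle point C1, C9, C5 and N7 make up a ring of four atoms.

What is new in the product? It holds a ring of three atoms, made of C1, N7 and the nitrogen that linked them in the reactant. C1 now bears both nitrogens, the hydroxyl group and its hydrogen. C5 now bears N7, the acetyl group, its methyl group and its hydrogen.

Both barriers count from the minimum at the reactant end of the path, at B3LYP-D3(BJ)/def2-SVP in the gas phase, with geometries and harmonic frequencies of that level; in this class one molecule passes through the saddle point. Vibrations keep half a quantum each even at absolute zero: the zero-point energy; its change on the way to the saddle point goes into the barrier. With zero-point energy the barrier of this step reads 95.5 kcal/mol, in electronic energy 97.6 kcal/mol: they differ by the correction, -2.1 kcal/mol. 99 steps counted for the class: a median correction of -2.4 kcal/mol, four in five between -3.3 kcal/mol and -1.5 kcal/mol; this step's correction lies inside that range. To estimate a further step of this class, take 2.4 kcal/mol off its electronic barrier and expect to be within 0.9 kcal/mol, as for at least four in five counted steps. 97.6 kcal/mol less 2.4 kcal/mol leaves 95.2 kcal/mol; computed: 95.5 kcal/mol; the gap, 0.3 kcal/mol, lies inside the margin.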